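Start with what hangs on the reacting atoms: `C[S@@:9](=O)[O:3][CH2:4][C:5]#[C:2]c1cccc(Cl)c1>>C[S@@:9](=O)(=[O:3])[C:2](c1cccc(Cl)c1)=[C:5]=[CH2:4]`. As drawn, from left to right, this step is a [2,3] rearrangement of a propargyl sulfinate to an allenyl sulfone. On the left, S9 carries a methyl group and a doubly bonded oxygen, and its third neighbour is O3. O3 links S9 to C4, a methylene carbon. C4 stands next to C5, and C5 is triple-bonded to C2, the alkyne carbon that bears a chlorophenyl group, with the chlorine meta to the point of attachment. On the right, S9 is a sulfone sulfur with two doubly bonded oxygens, and C2 is one end of an allene, with C5 in the middle and C4 as the methylene end. Between the two drawings, C2-S9 forms and C4-O3 breaks. O3-S9 rises to a double bond. C5-C4 rises to a double bond. C2-C5 drops from a triple to a double bond. Barriers are heights above the reactant at its lowest located minimum; every barrier here is an electronic energy at B3LYP-D3(BJ)/def2-SVP; the structures are the gas-phase ones throughout, and a solvent model is laid on them in single-point calculations. From the gas phase to a conductor-like polarizable continuum model of toluene this step's barrier goes from 33.4 kcal/mol to 32.0 kcal/mol: the change of medium shifts the barrier by -1.4 kcal/mol. With 79 steps of this class counted, the same change of medium shifts the barrier by -1.0 kcal/mol in the median, and by -1.6 kcal/mol to -0.7 kcal/mol in eight of ten; this step, itself counted, lies within that span. With a further step of the class in view, its barrier in the gas phase less 1.0 kcal/mol stands for the one in the conductor-like model of toluene, in most cases within 0.6 kcal/mol, the span's greatest distance from the median; no error of a continuum model is in that margin, only the spread of the shift; the margin of this class is larger than half of its median shift (0.6 kcal/mol against 1.0 kcal/mol): in eight of ten counted steps the barrier shifts the same way, by -1.6 kcal/mol at one end and -0.7 kcal/mol at the other. Worked through for this step, 33.4 kcal/mol less 1.0 kcal/mol equals 32.4 kcal/mol; the calculation in the conductor-like model of toluene gives 32.0 kcal/mol; the two lie 0.4 kcal/mol apart, inside the margin; had nothing been taken off, 1.4 kcal/mol would lie between the two.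

How often such an estimate holds was counted on some computed cases of the class; for further cases it may hold less often.

The def2-SVP basis is too small for the bonds of oxidised sulfur. B3LYP-D3(BJ)/def2-SVP puts this step's gas-phase barrier too high: on the same geometries ωB97M-V/def2-TZVP gives 27.9 kcal/mol.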